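`[Pd+:5](<-[P:3](C)(C(C)(C)C)C(C)(C)C)([c:2]1ccccc1[C@@H]1C(C#N)=C(N)OC(=C1C#N)c1c2ccccc2[nH]c1)<-[OH:4][B-:6](O)(O)[c:1]1ccc(F)cc1`

Some bonds survive this step untouched: Pd5-C2, Pd5-P3, Pd5-O4 and O4-B6. I put the whole step in front of me.

`[Pd+:5](<-[P:3](C)(C(C)(C)C)C(C)(C)C)([c:2]1ccccc1[C@@H]1C(C#N)=C(N)OC(=C1C#N)c1c2ccccc2[nH]c1)<-[OH:4][B-:6](O)(O)[c:1]1ccc(F)cc1>>[Pd:5]([c:2]1ccccc1[C@@H]1C(=C(N)OC(=C1C#N)c1c2c([nH]c1)cccc2)C#N)(<-[P:3](C(C)(C)C)(C(C)(C)C)C)(<-[OH:4][B:6](O)O)[c:1]1ccc(cc1)F`

What happens here is the transmetalation of an aryl boronate to palladium. I ask where every figure below comes from. The origin of the geometries and energies is OrbMol v2 (a neural network potential). I read palladium next. It carries a positive charge. The phosphine is di-tert-butylmethylphosphine, bound through P3. The aryl on C2 holds, at its ortho position, a ring containing oxygen. That ring bears nitrile groups, an amino group and an indole. Then I read boron. B6 has a negative charge and four neighbours: O4, two further hydroxyl groups and C1. C1 belongs to a benzene ring with fluorine para to it. O4 links B6 to Pd5. C1 already touches Pd5 at the start, though the drawing shows no bond between the two.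

The forecaster read a cationic palladium holding a negatively charged boronate through O4, with the aryl on B6 already bridging, and judged that little reorganisation was needed. The electron-rich boronate carbon looked like a good nucleophile and the cationic metal like a good acceptor, and the para fluorine hardly slowed this, so the forecaster settled on a modest barrier. Strain in the bridged ring, the tert-butyl groups and the ortho-substituted aryl on C2 kept that barrier from vanishing. The forecaster then weighed the end: a charge-separated pair neutralised, a strong palladium-aryl bond made, and neutral boric acid left weakly held through O4. The lost boron-carbon bond offset part of that gain, yet the forecaster still called the step clearly exothermic. For the saddle point the forecaster pictured an early but still bridged structure, with the new bond a little longer than its final value and C1-B6 stretched.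

Now I open the calculation. The potential imitates ωB97M-V with def2-TZVPD. I take the energies first. Barriers start from the first minimum, in gas-phase electronic energy. The step climbs a 2.6 kcal/mol barrier. The path began from a single starting conformer. I follow the path down. Counted from the start, the final form is 21.7 kcal/mol lower. That leaves a barrier of 24.3 kcal/mol for the way back. For the barrier the guess was 8.0 kcal/mol, 5.4 kcal/mol too high. On the end minus the start the forecaster offered -17.0 kcal/mol, which is 4.7 kcal/mol too high.

I turn to the geometry. The bond Pd5-C1 is completed, and C1-B6 is lost. Pd5-C1 is 2.40 Å at the start, 2.16 Å in the transition state and 2.06 Å at the end. On the forming bond at the saddle point the forecaster named 2.25 Å, which is 0.09 Å too long. At the start C1-B6 is 1.66 Å, at the transition state 1.90 Å. The forecast of 1.90 Å for the breaking bond at the transition state met the computed value. Around Pd5, C1 faces P3 and O4 faces C2 at the saddle. Pd5-O4 goes from 2.17 Å at the start to 2.20 Å at the transition state. The angle Pd5-C1-B6 runs from 78° at the start to 77° in the transition structure. Boron comes last. B6-O4 runs from 1.54 Å through 1.50 Å at the saddle point to 1.39 Å. At the start the total of the angles between the oxygens at B6 is 330°, at the transition state 339°, at the end 360°. My view stops at this one step. The remaining steps of the cycle were not computed.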